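In `CC(C)(C)[C:7](=O)[C:8]#[N:1]>>CC(C)(C)[C:7](=O)[N+:1]#[C-:8]`, the reacting carbon C7 is a carbonyl carbon, and it carries the doubly bonded oxygen and a tert-butyl group beside the cyano group, whose two atoms are C8 and N1. What changes in this step is this: a carbon-nitrogen bond forms and a carbon-carbon bond breaks; the class of this step holds steps that start from one molecule, taken from two public data sets and computed anew, that share one pattern of such changes with it. For the class it counts which bonds change and which of them share an atom, nothing else in the molecule; no member has more than 10 non-hydrogen atoms. The reactant is an acyl cyanide with eight non-hydrogen atoms, and every one of them is drawn without a formal charge. The three methyl groups of the tert-butyl group stand on a quaternary carbon bonded directly to C7, and that neighbour of the reacting atoms bears no hydrogen. C8 is joined to C7 by a single bond and to N1 by a triple bond, and N1 is the terminal atom of the chain. Between the two drawings, C7-C8 breaks and C7-N1 forms. At the saddle point, C7, C8 and N1 form a ring of three atoms. The product is the isomeric acyl isocyanide, and what is new in it is the attachment of C7 through nitrogen: N1 bears C7 and C8 and a positive formal charge, while C8, bonded to N1 alone, is the terminal atom and bears a negative formal charge. The geometries come from B3LYP-D3(BJ)/def2-SVP; the barriers, electronic energies in the gas phase, count from the minimum at the reactant end of the path. This step's barrier is 45.4 kcal/mol at B3LYP/def2-SVP and 44.9 kcal/mol at B3LYP-D3(BJ)/def2-SVP: it moves by -0.5 kcal/mol. That move has a median of -0.3 kcal/mol in its class (297 steps computed alike) and runs from -1.0 kcal/mol to +0.4 kcal/mol in eight of ten: this step lies inside that span. The class's median move is small, -0.3 kcal/mol, so it is the allowance that counts; for a next step computed alike expect the barrier at B3LYP-D3(BJ)/def2-SVP within 0.7 kcal/mol of its barrier at B3LYP/def2-SVP plus the class's median: eight of ten or more of the counted steps lay inside. Two distances for this step: 0.5 kcal/mol between its barriers at B3LYP/def2-SVP and at B3LYP-D3(BJ)/def2-SVP as they stand, 0.2 kcal/mol once the median is added (45.1 kcal/mol): the latter is within the allowance. This step is itself among the 297 steps counted.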